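Take nothing on trust, and start from what is drawn: `CCC[C:5]1=[CH:1][CH2:10][CH:2]=[C:8](C)[CH2:11]1>>CCC[c:5]1[cH:1][cH:10][cH:2][c:8](C)[cH:11]1.[H][H]`. The reactant is a six-membered ring with two double bonds and two saturated ring carbons. C11 carries H11 and sits between C5, which bears the propyl group, and C8, which bears the methyl group. C10 carries H10 and sits between C1 and C2, and each of those two bears only hydrogen. C5 is double-bonded to C1, and C8 is double-bonded to C2. As drawn, from left to right, this step is a loss of dihydrogen from a cyclohexa-1,4-diene to an arene. H10-C10 and C11-H11 break, and H10-H11 forms.

From the structures alone, the forecaster reasoned that electrons would run in a cyclic array through both carbon-hydrogen bonds and both ring double bonds. Such a shift should give one transition state with no intermediate, and the path should pass through that single saddle in one stage. The forecaster expected the cost to lie in two carbon-hydrogen bonds, mistaking them for strong ones, though both are doubly allylic and so weak for their kind. These would have to stretch before a weak attraction between the two hydrogens could pay for it. The forecaster guessed a figure for the barrier from this cost. The forecaster judged C10 and C11 to be nearly equivalent, so the two carbon-hydrogen bonds should lengthen in step. The forecaster concluded that the transition state should sit near the middle of the path.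

Now for the test of all this. Energies are given in electronic energy at B3LYP-D3(BJ)/def2-SVP in the gas phase, unless something else is named, and a barrier is counted from the minimum at the reactant end of the path. The charges are IAO charges and the bond orders are of Wiberg's kind, in the IAO basis.

Look first at C10, C11 and the two hydrogens they carry. How far apart are H10 and H11, and how firmly are they held? At 2% of the stretch of the path in which the bonds change the electronic energy at B3LYP-D3(BJ)/def2-SVP in the gas phase is 21.0 kcal/mol above the minimum at the reactant end of the path, with H10-H11 at 1.62 Å (bond order 0.04), H10-C10 at 1.15 Å (0.87), C11-H11 at 1.15 Å (0.87).

Where does the transition state lie? The transition state comes at 35% of the stretch of the path in which the bonds change. The blind forecast that the transition state would be central holds: judged by how far the bond changes have come at the transition state, 48% on average (under 40% early, over 60% late), the transition state is central; the per cent of the stretch says where it lies on the way, which is another measure.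

Do H10-C10 and C11-H11 change one after the other? The blind forecast that the two bonds would change together along the path holds: along the path H10-C10 and C11-H11 change together. And at the saddle itself, does either of the two stand ahead? At the transition state, H10-C10 and C11-H11 are about equally far along. And H10-H11, where is the middle of its change? H10-H11 reaches half of its change at 39% of the stretch of the path in which the bonds change.

Does a second stage hide anywhere on this path? The blind forecast that the path would run in one stage holds: the path has a single stage.

How high is the saddle? The calculation gives a barrier in electronic energy above the minimum at the reactant end of the path at ωB97M-V/def2-TZVP//B3LYP-D3(BJ)/def2-SVP in the gas phase that comes to 50.3 kcal/mol. The optimised path itself carries a barrier in electronic energy above the minimum at the reactant end of the path at B3LYP-D3(BJ)/def2-SVP in the gas phase that comes to 46.5 kcal/mol. The blind forecast of 44.0 kcal/mol for the barrier in electronic energy above the minimum at the reactant end of the path at B3LYP-D3(BJ)/def2-SVP in the gas phase came out 2.5 kcal/mol too low.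

Back to H10 and H11. How close do they stand further along the path? At 73% of the stretch of the path in which the bonds change the electronic energy at B3LYP-D3(BJ)/def2-SVP in the gas phase is 32.5 kcal/mol above the minimum at the reactant end of the path, with H10-H11 at 0.78 Å (bond order 0.86), H10-C10 at 1.91 Å (0.10), C11-H11 at 1.90 Å (0.10). At 73% of that stretch the path is not yet at its end: the energy there lies 33.6 kcal/mol above the minimum at the product end of the path. The calculation finds a reaction energy in electronic energy between the minima at the two ends of the path at B3LYP-D3(BJ)/def2-SVP in the gas phase that comes to -1.1 kcal/mol.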